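In `CCC(=O)[C:4]#[N+:9][S-:6].COC(=O)[C:3]#[C:5]C(F)(F)F>>CCC(=O)[c:4]1[n:9][s:6][c:5](C(F)(F)F)[c:3]1C(=O)OC`, which bonds have to be made and which broken? You make C4-C3 and S6-C5, and you break none outright. The step drawn here, read from left to right, is a 1,3-dipolar cycloaddition of a nitrile sulfide to an alkyne.

Now take each molecule in turn. What is the nitrile sulfide? It is `CCC(=O)[C:4]#[N+:9][S-:6]`, a chain of three atoms: C4, N9 and S6. C4 and N9 share a triple bond, N9 carries a formal positive charge, and S6, at the end of the chain, carries a formal negative charge. Beyond the chain, C4 bears a propanoyl group, a ketone carbonyl carrying an ethyl group. And the alkyne? It is `COC(=O)[C:3]#[C:5]C(F)(F)F`, with a triple bond between C3 and C5. Its two ends carry different groups: C3 bears a methyl ester group and C5 a trifluoromethyl group, and neither end carries a hydrogen.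

Which end meets which? The carbon end of the chain, C4, joins C3, the alkyne carbon with the ester. The sulfur end, S6, joins C5, the alkyne carbon with the trifluoromethyl group. The nitrogen-sulfur bond stays in place. C4-N9 and C3-C5 both remain as bonds, and neither is drawn triple in the product.

What do you get? The product, `CCC(=O)[c:4]1[n:9][s:6][c:5](C(F)(F)F)[c:3]1C(=O)OC`, holds a new five-membered ring of C4, N9, S6, C5 and C3, with the propanoyl group on C4, the ester on C3 and the trifluoromethyl group on C5. The formal charges on N9 and S6 are gone.

Gas phase, electronic energies, barriers from the complex of the two partners; the geometries come from B3LYP-D3(BJ)/def2-SVP. The barriers here count from the complex to which the two molecules first bind: at B3LYP-D3(BJ)/def2-SVP it lies 10.8 kcal/mol below them, and from them the barrier would read -1.1 kcal/mol, a negative number. One caution: in a basis of this size each partner borrows the other's basis functions once the two are close, which lowers the complex and the transition state by a few kcal/mol against the separated molecules (basis-set superposition). Between B3LYP-D3(BJ)/def2-SVP and B3LYP-D3(BJ)/def2-TZVP this step's barrier moves by -0.5 kcal/mol: from 9.7 kcal/mol to 9.2 kcal/mol. The 363 steps of its class computed alike show +0.5 kcal/mol in the median for that change, eight of ten between -0.4 kcal/mol and +1.0 kcal/mol: this step lies under the lower end of that span. The class's median move, +0.5 kcal/mol, is small: what counts on a next step of this class computed alike is the allowance: the barrier at B3LYP-D3(BJ)/def2-SVP with the median added came within 0.9 kcal/mol of the barrier at B3LYP-D3(BJ)/def2-TZVP in eight of ten or more of these steps. For this step the sum did not come within the allowance: 10.2 kcal/mol, 1.0 kcal/mol from its barrier at B3LYP-D3(BJ)/def2-TZVP; taken as it is, the barrier at B3LYP-D3(BJ)/def2-SVP misses that at B3LYP-D3(BJ)/def2-TZVP by 0.5 kcal/mol; this step is itself among the 363 steps counted.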